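Before any number, what does the drawing itself settle? Take `[CH:8]#[N+:9][NH-:1]`, a chain of three heavy atoms: C8 carries one hydrogen and is triply bonded to N9, N9 carries the formal positive charge, and N1 carries one hydrogen and the formal negative charge. Now take `CCO[C:7]1=[CH:4]CCC1`, a five-membered carbon ring with one double bond, C7-C4. The ethoxy group stands on C7, and C4 bears a single hydrogen.

What, then, has to be decided? The chain ends C8 and N1 must bond to C7 and C4, and that can be done in two ways. In `[CH:8]#[N+:9][NH-:1].CCO[C:7]1=[CH:4]CCC1>>CCO[C@@:7]12CCC[C@@H:4]1[NH:1][N:9]=[CH:8]2`, the path named ethoxy-bearing carbon at carbon, C8-C7 and N1-C4 form. In `[CH:8]#[N+:9][NH-:1].CCO[C:7]1=[CH:4]CCC1>>CCO[C@@:7]12CCC[C@@H:4]1[CH:8]=[N:9][NH:1]2`, the path named ethoxy-bearing carbon at nitrogen, C8-C4 and N1-C7 form. Either way two bonds form, a new five-membered ring closes on the old one, C8-N9 drops from a triple to a double bond, and C7-C4 drops to a single bond. The drawing stops there, and the barriers of the two pairings remain to be found.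

What could be reasoned from the structures alone? The forecaster reasoned that the oxygen lone pair would push electron density onto C4, and that the large lobe of the filled alkene orbital would lie there. The forecaster thought that the empty orbital of the dipole would be concentrated on C8. It expected C8 to pair with C4, and N1 would then have to meet C7. The forecaster thought that the ethoxy oxygen would stabilize a partial positive charge on C7 in that orientation. The forecaster judged that the ethoxy-bearing carbon at nitrogen path would have the lower barrier. The forecaster also reasoned that the electronic mismatch of the reverse orientation would set the size of the gap.

Energies are given in electronic energy at ωB97M-V/def2-TZVP//B3LYP-D3(BJ)/def2-SVP in the gas phase and a barrier is counted from the separated molecules, unless something else is named. The blind forecast that the ethoxy-bearing carbon at nitrogen path would have the lower barrier holds: the barrier in electronic energy above the separated molecules at ωB97M-V/def2-TZVP//B3LYP-D3(BJ)/def2-SVP in the gas phase on the ethoxy-bearing carbon at nitrogen path, 9.3 kcal/mol, is lower than that on the ethoxy-bearing carbon at carbon path, 12.4 kcal/mol. On the size of the separation, the blind forecast of 4.0 kcal/mol for the gap by which the ethoxy-bearing carbon at nitrogen path would lie below the other, both barriers taken in electronic energy above the separated molecules at ωB97M-V/def2-TZVP//B3LYP-D3(BJ)/def2-SVP in the gas phase, came out 0.9 kcal/mol too large, which counts as a hit.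

Two heights leave open what the structures look like at the top. What has to be known next is how far the new bonds have come at each saddle point. Charges are IAO charges and bond orders are Wiberg bond orders in the IAO basis, at B3LYP-D3(BJ)/def2-SVP. Where does each saddle point stand along its path? The transition state is early in both paths. And bond by bond? Here C8-C7 has made 29% of its change in bond order at the transition state of the ethoxy-bearing carbon at carbon path, and N1-C4 has made 24% of its change in bond order. For the rival pairing, C8-C4 has made 31% of its change in bond order at the transition state of the ethoxy-bearing carbon at nitrogen path, and N1-C7 has made 12% of its change in bond order. Does the calculation state outright how that pair of bonds stands? At the transition state of the ethoxy-bearing carbon at nitrogen path, N1-C7 is less advanced than C8-C4.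

With the geometries in view, what does the comparison of the two paths come to? The ethoxy-bearing carbon at nitrogen path is favoured over the ethoxy-bearing carbon at carbon path, of the paths computed. In the calculation, the barrier in electronic energy above the separated molecules at ωB97M-V/def2-TZVP//B3LYP-D3(BJ)/def2-SVP in the gas phase of the ethoxy-bearing carbon at carbon path lies 3.1 kcal/mol above that of the ethoxy-bearing carbon at nitrogen path. Does the same order appear with the method behind the geometries? The barrier in electronic energy above the separated molecules at B3LYP-D3(BJ)/def2-SVP in the gas phase on the ethoxy-bearing carbon at nitrogen path, 4.5 kcal/mol, is lower than that on the ethoxy-bearing carbon at carbon path, 8.9 kcal/mol.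

And what of the end points? The products, `CCO[C@:7]12[CH:8]=[N:9][NH:1][C@H:4]1CCC2` and `CCO[C@@:7]12CCC[C@@H:4]1[CH:8]=[N:9][NH:1]2`, each carry the new ring fused to the old one at C7 and C4, with the ethoxy group still on C7. The reaction energy in electronic energy between the separate, relaxed molecules of the two sides at ωB97M-V/def2-TZVP//B3LYP-D3(BJ)/def2-SVP in the gas phase on the ethoxy-bearing carbon at carbon path, -64.9 kcal/mol, is higher than that on the ethoxy-bearing carbon at nitrogen path, -68.3 kcal/mol.

One question remains: what do the charges at the two saddle points look like? Across the reacting carbons, the calculation finds -0.17 e on C8 at the transition state of the ethoxy-bearing carbon at nitrogen path, -0.24 e on C4 and 0.25 e on C7. The same three carbons on the rival path carry -0.15 e on C8 at the transition state of the ethoxy-bearing carbon at carbon path, -0.19 e on C4 and 0.19 e on C7. That leaves N1, the atom with the formal negative charge as drawn. The charge on N1 at the transition state of the ethoxy-bearing carbon at nitrogen path, -0.43 e, is more negative than that at the transition state of the ethoxy-bearing carbon at carbon path, -0.38 e. Does the charge on N1 at the transition state go along with the barrier here?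

In this pair the lower barrier in electronic energy above the separated molecules at ωB97M-V/def2-TZVP//B3LYP-D3(BJ)/def2-SVP in the gas phase goes with the more negative charge on N1 at the transition state.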